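Begin at the reactant end of the path, where every bond still stands as drawn: the molecule is the bicyclic lactone `COC(=O)[C@@H]1[C@@H](OC)[C@H:3]2[CH:8]=[CH:5][C@@H:9]1[C:6](=O)[O:1]2`. The whole step as drawn is `COC(=O)[C@@H]1[C@@H](OC)[C@H:3]2[CH:8]=[CH:5][C@@H:9]1[C:6](=O)[O:1]2>>O=[C:6]=[O:1].COC(=O)[C@@H]1[C@@H](OC)[CH:3]=[CH:8][CH:5]=[CH:9]1`. As drawn, from left to right, this step is a retro-Diels-Alder loss of carbon dioxide from the bicyclic adduct of a 2-pyrone and an alkene.

Take the reactant apart atom by atom, as when checking a drawing at a desk. C3 and C9 are the two bridgeheads, and three bridges run between them, each of two atoms. One bridge is the lactone: C9 carries the carbonyl carbon C6, and C6 is tied through the ring oxygen O1 back to C3. The second bridge is the alkene, with C8 joined to C3 and C5 joined to C9, and one hydrogen on each alkene carbon. The third bridge is a saturated pair of carbons, and these hold the substituents. The carbon joined to C3 bears a methoxy group. The carbon joined to C9 bears a methyl ester group. C3 and C9 themselves carry one hydrogen each, and their substituents stand one atom away.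

Now the bookkeeping. Two bonds break in this step, and both belong to the lactone bridge. C9-C6 breaks, a carbon-carbon bond. C3-O1 breaks, a carbon-oxygen bond. C6 leaves with O1 and with its own carbonyl oxygen as carbon dioxide, and O1-C6 rises to a double bond. In the ring left behind, C9-C5 rises to a double bond and C8-C3 rises to a double bond, while C5-C8 drops to a single bond. The alkene of the reactant has thus moved out to become the middle of a diene. The six-membered carbon ring stays whole, and the two substituted carbons keep their groups. Going round the ring of the product, one meets the ester carbon, C9, C5, C8, C3 and the methoxy carbon, which closes back onto the ester carbon. The product is a cyclohexadiene with its methoxy and ester groups on neighbouring saturated carbons.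

How far a bond has come means the share that it has made of its change in Wiberg bond order between the path's two ends; energies are electronic, at B3LYP-D3(BJ)/def2-SVP, in the gas phase, counted from the minimum at the reactant end of the path. This step's barrier is 31.7 kcal/mol and its reaction energy -9.5 kcal/mol. The saddle point in numbers: C9-C6 1.77 Å (bond order 0.61) and C3-O1 2.20 Å (bond order 0.27). There the two breaking bonds have come 53% of their way on the mean; in its class, 246 steps computed alike, the median is 54% and eight of ten lie between 53% and 55%: this step lies at the lower edge of that span, within a point of its end. Cut in two at their median reaction energy, -9.5 kcal/mol, these steps stand so: the more downhill half has its saddle points at a median of 54%, the other half at 54%: within a point of each other: in this class the two halves do not part; this step is of the more downhill half. Three classes computed alike, in the order of their median reaction energies, each with that median and with the median of how far the bonds have come at its saddle points: 126 steps of the kind a 1,3-dipolar cycloaddition of an azomethine imine to an alkene: -37.4 kcal/mol, 31%; this step's own class, 246 steps: -9.5 kcal/mol, 54%; 709 steps of the kind an electrocyclic ring opening of a cyclobutenone to a vinylketene: -1.0 kcal/mol, 59%. Of every 100 steps of this step's class 0 have the bond in C9-C6's place further along at the saddle point, 100 the one in C3-O1's place, and in 0 the two are level or no call can be made; in this step C3-O1 is the further along. A next step of this step's class has one point to allow for around the class's median: eight of ten or more of its steps keep within that. On the same geometries the more reliable ωB97M-V/def2-TZVP gives this step a barrier of 38.9 kcal/mol.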